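`C=C/[CH:8]=[N+:6](/C)[CH2-:2].c1cncc([C:7]#[CH:3])c1>>C=C[C@@H:8]1[N:6](C)[CH2:2][C:7](c2cccnc2)=[CH:3]1`

`C=C/[CH:8]=[N+:6](/C)[CH2-:2].CO[C:7]#[CH:3]>>C=C[C@H:8]1[N:6](C)[CH2:2][C:7](OC)=[CH:3]1`

The two reactions shown share their class: either one, taken from left to right as drawn, is a 1,3-dipolar cycloaddition of an azomethine ylide to an alkyne.

Both the 3-pyridyl member and the methoxy member start from the same azomethine ylide: a vinyl group stands on C8, C8 is double-bonded to N6, N6 carries a methyl group and the formal positive charge, and the methylene carbon C2 on N6 carries the formal negative charge. In each member, the second molecule on the left-hand side is a terminal alkyne, with C7 triple-bonded to C3 and a hydrogen on C3. The right-hand side of each reaction holds one neutral molecule with a ring of five atoms, running C8, N6, C2, C7, C3. Two bonds form, C8-C3 and C2-C7. C8-N6 drops to a single bond, and C3-C7 drops to a double bond. No bond is lost outright. The one group changed is the substituent on C7: in the 3-pyridyl member it is the 3-pyridyl group, bound through a ring carbon, and in the methoxy member it is the methoxy group, bound through its oxygen. On each side of both reactions, that group sits directly on C7, an atom whose bonds change.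

At neither level is a structure relaxed again: reactants and products stand as optimised at B3LYP-D3(BJ)/def2-SVP; only the level changes; the reaction energies stay electronic and in the gas phase; both reaction energies are defined alike: the difference between the separate, relaxed molecules of the two sides, with the left-hand side subtracted; reaction energies are ranked with their signs, the more negative being the lower, and not ranked at 1.0 kcal/mol or less apart.

Taken at B3LYP/def2-SVP, the reaction energy is -70.2 kcal/mol in the 3-pyridyl member's case and -81.2 kcal/mol in the methoxy member's; the difference comes to 11.0 kcal/mol, and the lower value belongs to the methoxy member.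

For the reaction energy at B3LYP-D3(BJ)/def2-SVP the calculation returns -77.7 kcal/mol for the 3-pyridyl member and -87.5 kcal/mol for the methoxy member, so that the methoxy member lies 9.8 kcal/mol lower.

On paper, the methoxy member's reaction forwards and the 3-pyridyl member's backwards add up to an exchange, whose energy is the methoxy member's reaction energy less the 3-pyridyl member's.

The shifts from B3LYP/def2-SVP to B3LYP-D3(BJ)/def2-SVP are -7.5 kcal/mol (the 3-pyridyl member) and -6.3 kcal/mol (the methoxy member): the difference goes from -11.0 kcal/mol to -9.8 kcal/mol, a change of 1.2 kcal/mol.

Within the class (876 counted pairs from 582 reactions), this change of level shifts a reaction energy by 7.5 kcal/mol and the difference within a pair by 0.6 kcal/mol, median sizes; in eight pairs out of ten the difference changes by at most 1.2 kcal/mol; a lower member can be named at B3LYP/def2-SVP in 784 pairs: at B3LYP-D3(BJ)/def2-SVP the same member is lower in 755, the other in none, and the call is too close in 29; this pair is one of the pairs counted for the class.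

For one more pair from the class, take the difference as it stands at B3LYP/def2-SVP and use that value at B3LYP-D3(BJ)/def2-SVP: eight pairs out of ten stay within 1.2 kcal/mol; the lower member stays the lower in 755 of 784 pairs that can be ranked; a difference changes by 0.6 kcal/mol in the median, a reaction energy on its own shifts by 7.5 kcal/mol: at least twice as much; the accuracy of either level is not what these counts test.

For this pair the rule is off by 1.2 kcal/mol, a miss within the 1.2 kcal/mol that covers eight pairs in ten; and the methoxy member keeps the lower reaction energy from B3LYP/def2-SVP to B3LYP-D3(BJ)/def2-SVP.

How often such an estimate holds was counted on some computed cases of the class; for further cases it may hold less often.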